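Which bonds change in `O=C1CC[N+:9](=[CH2:4])[N-:7]1.COC(=O)OC[C:6]#[CH:5]>>COC(=O)OC[C:6]1=[CH:5][N:7]2C(=O)CC[N:9]2[CH2:4]1`, and how high is the barrier of this step?

In `O=C1CC[N+:9](=[CH2:4])[N-:7]1` both reacting ends hang on a five-membered ring of three carbons and two nitrogens. N7 carries the formal negative charge and is bonded to N9 and to the ring carbonyl carbon. N9 carries the formal positive charge; it is bonded to N7, to a ring methylene group, and by a double bond to C4, which stands outside the ring and bears two hydrogens. In `COC(=O)OC[C:6]#[CH:5]` the triple bond lies at the end of the chain: C5 bears one hydrogen, and C6 bears a methylene group whose oxygen carries the methyl carbonate group.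

The step drawn here, read from left to right, is a 1,3-dipolar cycloaddition of an azomethine imine to an alkyne.

Two bonds form. C4-C6 joins the methylene carbon to the substituted alkyne carbon, and N7-C5 joins the negatively charged nitrogen to the terminal alkyne carbon. C4-N9 drops to a single bond, and C6-C5 goes from a triple bond to a double bond. What is new in `COC(=O)OC[C:6]1=[CH:5][N:7]2C(=O)CC[N:9]2[CH2:4]1` is a second five-membered ring, made of C4, C6, C5, N7 and N9 and sharing the nitrogen-nitrogen bond with the old ring. The new ring holds one carbon-carbon double bond, C4 is now a ring methylene group between N9 and C6, and N7 and N9 carry no formal charge.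

Barriers from the separated molecules, in electronic energy, in the gas phase, on geometries optimised at B3LYP-D3(BJ)/def2-SVP. This step's barrier reads 11.4 kcal/mol at B3LYP/def2-SVP and 2.7 kcal/mol at B3LYP-D3(BJ)/def2-SVP, a move by -8.7 kcal/mol. That move has a median of -8.6 kcal/mol in its class (392 steps computed alike) and runs from -10.1 kcal/mol to -7.3 kcal/mol in eight of ten: this step lies inside that span. The barrier at B3LYP/def2-SVP with the class's median added came within 1.5 kcal/mol of the barrier at B3LYP-D3(BJ)/def2-SVP in eight of ten or more of these steps: allow for as much on a next step of the class. By themselves this step's two barriers differ by 8.7 kcal/mol; the sum with the median, 2.8 kcal/mol, is 0.1 kcal/mol off, within the allowance. This step belongs to the 392 steps counted.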